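`C[S@:2](=[O:8])[CH2:5]/[CH:9]=[CH:1]/c1ccco1`

C1-O8 is the bond to make and C5-S2 the bond to break in `C[S@:2](=[O:8])[CH2:5]/[CH:9]=[CH:1]/c1ccco1>>C[S:2][O:8][C@H:1](c1ccco1)[CH:9]=[CH2:5]`. As drawn, from left to right, this step is a [2,3]-sigmatropic rearrangement of an allylic sulfoxide or selenoxide (the Mislow-Evans type). On the left stands an allylic sulfoxide, in which S2 bears a methyl group, the doubly bonded O8 and the methylene carbon C5. C5 is attached to C9, and C9 is joined to C1 by a double bond drawn trans. C1 carries one hydrogen and a furan ring, attached through the ring carbon next to the ring oxygen. On the right stands a sulfenate ester, in which S2 bears the methyl group and O8, and O8 is bonded to C1. C1 has four different partners: O8, hydrogen, the furan ring and a vinyl group made of C9 and C5. The drawn stereocentre lies at S2 on the left and at C1 on the right. In the same step, C9-C5 rises to a double bond, C1-C9 drops to a single bond, and S2-O8 drops to a single bond. At the transition state the reacting atoms form a ring of five atoms. All energies are electronic energies in the gas phase; reaction energies are differences between the reactant and the product, each at its lowest located minimum; the geometries come from B3LYP-D3(BJ)/def2-SVP and stay the same at both levels. At M06-2X/def2-TZVP this step's reaction energy is 5.7 kcal/mol; at ωB97M-V/def2-TZVP it is 6.2 kcal/mol; that is a shift of +0.5 kcal/mol. Within the class, over 139 counted steps, the shift has its median at +1.4 kcal/mol; 0.0 kcal/mol to +2.2 kcal/mol holds eight of ten; this step is among those counted and lies inside that span. For a further step in this class, add 1.4 kcal/mol to the value at M06-2X/def2-TZVP, and the result estimates its reaction energy at ωB97M-V/def2-TZVP, with a margin of 1.4 kcal/mol, that span's farthest reach from its median; the margin tells how well the one level can stand in for the other in this class, not how accurate either is. On this step: 5.7 kcal/mol plus 1.4 kcal/mol gives 7.1 kcal/mol, against 6.2 kcal/mol at ωB97M-V/def2-TZVP, a gap of 0.9 kcal/mol, inside the margin.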